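`CC(C)(C)[S@:5]([CH2:1][CH:4]=[CH2:2])=[O:8]`

Sulfur S5 in `CC(C)(C)[S@:5]([CH2:1][CH:4]=[CH2:2])=[O:8]` carries a tert-butyl group, the oxygen O8 and the methylene carbon C1 of an allyl chain, and it is drawn as a stereocentre. Next to C1 stands C4, a carbon with one hydrogen, double-bonded to the terminal methylene C2. The product side is `CC(C)(C)[S:5][O:8][CH2:2][CH:4]=[CH2:1]`. The step drawn here, read from left to right, is a [2,3]-sigmatropic rearrangement of an allylic sulfoxide or selenoxide (the Mislow-Evans type). The reactant is a sulfoxide; the product is a sulfenate ester, with S5 between the tert-butyl group and O8, and with O8 on C2, the methylene carbon at the saturated end of its allyl chain. The new bond is C2-O8, and C1-S5 breaks. Within the chain, C4-C1 rises to a double bond and C2-C4 drops to a single bond, which leaves C1 as the terminal methylene. S5-O8 drops to a single bond. The product has no stereocentre as drawn. The energies are electronic, in the gas phase; both levels are run on one set of geometries, from B3LYP-D3(BJ)/def2-SVP; each reaction energy is taken between the reactant and the product, each at its lowest located minimum. The reaction energy of this step is -8.7 kcal/mol at B3LYP-D3(BJ)/def2-SVP, 0.5 kcal/mol at ωB97M-V/def2-TZVP, a shift of +9.2 kcal/mol; the reaction energy's sign turns between the two levels. For this class (139 counted steps), shifts run from +2.1 kcal/mol to +10.7 kcal/mol in eight cases of ten, with a median of +8.8 kcal/mol; among those counted, this step lies inside that span. For a further step of this class, the class's rule gives its reaction energy at ωB97M-V/def2-TZVP as the one at B3LYP-D3(BJ)/def2-SVP plus 8.8 kcal/mol, give or take 6.7 kcal/mol (how far the span above reaches from its median); it is the shift's spread that the margin measures: how near either level comes to the true value is another matter. This step by the rule: -8.7 kcal/mol plus 8.8 kcal/mol comes to 0.1 kcal/mol, where ωB97M-V/def2-TZVP gives 0.5 kcal/mol; the difference, 0.4 kcal/mol, is inside the margin.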